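`CC(=O)[N-:9][N+:8](C)=[CH2:3].COC[C:6]#[CH:7]>>COC[C:6]1=[CH:7][CH2:3][N:8](C)[N:9]1C(C)=O`

`CC(=O)[N-:9][N+:8](C)=[CH2:3].C[C:6]#[CH:7]>>CC(=O)[N:9]1[N:8](C)[CH2:3][CH:7]=[C:6]1C`

The two reactions shown share their class: either one, taken from left to right as drawn, is a 1,3-dipolar cycloaddition of an azomethine imine to an alkyne.

One group is all that separates the two drawings: the methoxymethyl member carries a methoxymethyl group on C6 where the methyl member carries a methyl group. On the left-hand side of each reaction stand two separate molecules. One is the same in both members: an azomethine imine, with the methylene carbon C3 double-bonded to N8, which bears a positive charge, and with N9, which bears a negative charge and an acetyl group. The other is a terminal alkyne, with C6 and C7 joined by a triple bond. On the right-hand side of each reaction stands one molecule, with a five-membered ring made of C3, N8, N9, C6 and C7. Two bonds are new there, C3-C7 and N9-C6. C3-N8 drops to a single bond, C7-C6 is a double bond in place of the triple bond, and the two formal charges are gone. No bond breaks. The changed group sits on an atom whose bonds change, on both sides: on the alkyne carbon C6 at the left, and on the ring carbon C6, bonded to N9, at the right. In the methoxymethyl member a methylene carbon links C6 to the oxygen of the group.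

The structures of reactants and products were optimised once, at B3LYP-D3(BJ)/def2-SVP, and their harmonic frequencies come from that level too; lower means more negative or less positive, and a lower member is named only where the two differ by more than 1.0 kcal/mol; a reaction energy is, for both members, the difference between the separate, relaxed molecules of the two sides, left-hand side subtracted from right-hand side; the level B3LYP-D3(BJ)/def2-SVP and the gas phase are common to the four reaction energies; free energy is meant at 298.15 K, with each molecule as an ideal gas at 1 atm; a product that is one molecule has less free motion than the two reactants had, and only the free energy counts that loss of entropy.

The reaction energies in electronic energy are -66.9 kcal/mol (the methoxymethyl member) and -64.1 kcal/mol (the methyl member); the two differ by 2.8 kcal/mol, with the methoxymethyl member the lower.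

In free energy the methoxymethyl member shows a reaction energy of -48.9 kcal/mol, the methyl member one of -46.7 kcal/mol; the two differ by 2.2 kcal/mol, with the methoxymethyl member the lower.

The methyl member's reaction energy less the methoxymethyl member's equals the energy of an exchange on paper, in which the methyl member's reaction runs forwards and the methoxymethyl member's backwards.

Between electronic energy and free energy the shifts in reaction energy are +18.0 kcal/mol for the methoxymethyl member, +17.4 kcal/mol for the methyl member: the difference goes from +2.8 kcal/mol to +2.2 kcal/mol, a change of 0.6 kcal/mol.

From 92 reactions of this class 79 pairs were formed and counted: one reaction energy shifts by 17.6 kcal/mol and a pair's difference by 0.7 kcal/mol (median sizes); in eight pairs out of ten the difference changes by 1.1 kcal/mol at most; ranking is possible in electronic energy for 55 pairs: in free energy the ranking comes out the same in 54, opposite in none, too close to call in 1; this pair was itself counted.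

If a further pair from the class is to be judged, carry the difference in electronic energy over unchanged; eight times out of ten the difference in free energy lies within 1.1 kcal/mol of that; in 54 of the 55 ranked pairs the lower member stays the same; single reaction energies are shifted at least twice as much, 17.6 kcal/mol against 0.7 kcal/mol in the median; whether the harmonic treatment is right in itself, these counts do not say.

This pair's own difference changes by 0.6 kcal/mol between the two settings, within the rule's 1.1 kcal/mol; and the methoxymethyl member keeps the lower reaction energy from electronic energy to free energy.

How often such an estimate holds was counted on some computed cases of the class; for further cases it may hold less often.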